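On seeing the structures, the forecaster thought of the ring and of what it must give up. The step as drawn is `CC(=O)N1[CH2:9][CH:8]=[C:1](c2ccoc2)[CH2:7]1>>CC(=O)n1[cH:9][cH:8][c:1](-c2ccoc2)[cH:7]1.[H][H]`. The step drawn here, read from left to right, is a loss of dihydrogen from a five-membered ring (a 1,4-elimination across the ring).

Read the left side atom by atom. The ring has five members: the nitrogen, then C9, C8, C1 and C7, and back to the nitrogen. An acetyl group is bonded to the nitrogen, and a furan ring is bonded to C1. C8 and C1 share the one double bond drawn in the ring. C9 and C7 are the two saturated ring carbons, and each is bonded to the nitrogen. H9 sits on C9 and H7 sits on C7. On the right side the ring carries neither of those two hydrogens, and a molecule of dihydrogen stands apart from it. Two bonds break, H9-C9 and C7-H7, and one bond forms, H9-H7.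

The forecaster pictured both hydrogens leaving across the ring in one move. It reasoned that the two carbon-hydrogen bonds would have to weaken at once while the new bond between the hydrogens was still only partly made. The forecaster expected the hydrogens to pay for bending toward each other as well. The forecaster argued that those two costs should set the barrier, even with the ring gaining from the change. The forecaster judged that the breaking and the making should run in step. It concluded that the transition state should sit near the middle of the path. The forecaster expected H9-C9 to be stretched clearly past its normal length at that point. It expected H9-H7 to be longer than in free dihydrogen and still clearly a bond.

Three questions come next: how high, how long and how far along.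

How high comes first, and the energies need their convention: the level is PBE0-D3(BJ)/def2-SVP//B3LYP-D3(BJ)/def2-SVP in the gas phase, the energies are given in electronic energy with zero-point energy and a barrier is counted from the reactant at its lowest located minimum, unless something else is named. With that settled, level after level on the same structures (the saddle point and the minima on both sides, from B3LYP-D3(BJ)/def2-SVP), the barrier in electronic energy with zero-point energy above the reactant at its lowest located minimum in the gas phase reads 54.1 kcal/mol at B3LYP-D3(BJ)/def2-SVP, 55.2 kcal/mol at B3LYP-D3(BJ)/def2-TZVP, 56.9 kcal/mol at ωB97M-V/def2-TZVP, 58.2 kcal/mol at ωB97X-D/def2-SVP and 53.8 kcal/mol at PBE0-D3(BJ)/def2-SVP. The blind forecast of 46.0 kcal/mol for the barrier in electronic energy with zero-point energy above the reactant at its lowest located minimum at PBE0-D3(BJ)/def2-SVP//B3LYP-D3(BJ)/def2-SVP in the gas phase lies 7.8 kcal/mol under the calculated value.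

For the lengths, the starting bonds give the scale. The reactant has H9-C9 measuring 1.11 Å at the reactant end of the path, and beside it stands C7-H7 measuring 1.11 Å. At the saddle point the calculation has H9-C9 measuring 1.53 Å at the transition state. The forecast of 1.48 Å for H9-C9 is 0.05 Å shorter than the calculated value and counts as a hit. The other carbon-hydrogen bond at that point shows C7-H7 measuring 1.49 Å. H9-C9 at the transition state, 1.53 Å, is longer than C7-H7, 1.49 Å. For the new bond, the free molecule on the right gives the end point, with H9-H7 measuring 0.76 Å at the product end of the path. The optimised saddle-point structure has H9-H7 measuring 1.09 Å at the transition state. The forecast of 1.00 Å for H9-H7 is 0.09 Å shorter than the calculated value and counts as a hit.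

That leaves the question of how far along the bonds have come. For this, charges are IAO charges and bond orders are Wiberg bond orders in the IAO basis, at B3LYP-D3(BJ)/def2-SVP. The three reacting bonds show a bond order of 0.41 for H9-H7 at the transition state, a bond order of 0.46 for H9-C9 and a bond order of 0.48 for C7-H7. The bond order of H9-C9 at the transition state, 0.46, and that of C7-H7, 0.48, are about the same. The carbon framework of the ring carries a bond order of 1.25 for C9-C8 at the transition state, a bond order of 1.20 for C1-C7 and a bond order of 1.55 for C8-C1. The two leaving hydrogens can be followed by their charges as well. H9 starts with a charge of 0.13 e on H9 at the reactant end of the path, and the saddle point brings a charge of -0.01 e on H9 at the transition state. H7 starts with a charge of 0.14 e on H7 at the reactant end of the path, and the saddle point brings a charge of 0.01 e on H7 at the transition state.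

Now the path as a whole. The path has a single stage, and along the path H9-C9 and C7-H7 change together. Along the path H9-C9 and H9-H7 change together, and along the path C7-H7 and H9-H7 change together. H9-C9 and C7-H7 are about equally far along at the transition state: H9-C9 stands at 50% of its change in bond order at the transition state, and C7-H7 stands at 48% of its change in bond order. For the new bond, H9-H7 stands at 41% of its change in bond order. On average the three forming and breaking bonds stand at 46% of their change in bond order. The blind forecast that the transition state would be central holds: this is a central transition state.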